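`CC(C)[C:6]#[N+:8][C-:5](C)[CH:2]=[C:10](C)[CH3:1]>>CC(C)/[CH:6]=[N:8]/[C:5](C)=[CH:2]\[C:10](C)=[CH2:1]`

`C[C:10]([CH3:1])=[CH:2][C-:5](C)[N+:8]#[C:6]C(F)(F)F>>C[C:10](=[CH2:1])/[CH:2]=[C:5](C)\[N:8]=[CH:6]\C(F)(F)F`

The two reactions drawn here belong to one class: read from left to right, each is a [1,6] shift of hydrogen from a methyl group, cis to the dipole on the far carbon of the vinyl group, to the nitrile carbon of a C-vinyl nitrile ylide, giving a 2-azatriene.

The single change between the two structures is the group on C6: the isopropyl member carries an isopropyl group there, the trifluoromethyl member a trifluoromethyl group. The rest of the two drawings is the same, atom for atom. Each starting molecule is an open chain of carbons with one nitrogen in it. C6 is triply bonded to N8, which bears the plus charge, and N8 is joined to C5, which bears the minus charge and a methyl group. C5 is joined to C2, a carbon with one hydrogen, and C2 is doubly bonded to C10. C10 bears two methyl groups; one of them is C1, and H1 is one of its hydrogens. In both members the H1-C6 bond forms and the H1-C1 bond breaks. C1-C10 rises to a double bond, C2-C5 rises to a double bond, and C10-C2 drops to a single bond. The changed group sits on an atom that gains a bond: C6, the carbon that takes up H1. Each product is a neutral azatriene: C6 bears the former H1 and its group and is doubly bonded to N8, and the chain ends in a methylene group at C1.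

The barriers are given in electronic energy, in the gas phase; the two barriers have the same kind of zero: the reactant at its lowest located minimum; gaps of 1.0 kcal/mol or less are left uncalled; the energies at both levels rest on the geometries optimised at B3LYP-D3(BJ)/def2-SVP.

The barriers at B3LYP-D3(BJ)/def2-SVP are 10.8 kcal/mol for the isopropyl member and 12.5 kcal/mol for the trifluoromethyl member, a gap of 1.7 kcal/mol with the isopropyl member as the lower.

At ωB97M-V/def2-TZVP the calculation gives 14.0 kcal/mol for the isopropyl member and 16.7 kcal/mol for the trifluoromethyl member: the two lie 2.7 kcal/mol apart, and the isopropyl member has the lower barrier.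

The isopropyl member's barrier moves by +3.2 kcal/mol from B3LYP-D3(BJ)/def2-SVP to ωB97M-V/def2-TZVP, the trifluoromethyl member's by +4.2 kcal/mol; with its sign, as the trifluoromethyl member's barrier less the isopropyl member's, the gap reads +1.7 kcal/mol and then +2.7 kcal/mol: a move of 1.0 kcal/mol.

Taking the counted pairs of the class together, 123 pairs of 113 reactions, a single barrier moves by a median of 2.9 kcal/mol, the gap of a pair by a median of 0.4 kcal/mol, signs left aside; eight of ten gaps stay within 0.7 kcal/mol; of the 40 pairs with a called gap at B3LYP-D3(BJ)/def2-SVP the order is the same at ωB97M-V/def2-TZVP for 31, the other way round for none and too close to call for 9; this pair is one of those counted.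

Turning to a further pair of the class, what the gap is at B3LYP-D3(BJ)/def2-SVP serves as the estimate at ωB97M-V/def2-TZVP, and eight of ten stay within 0.7 kcal/mol of that; the barriers themselves move at least twice as far: 2.9 kcal/mol in the median against 0.4 kcal/mol; none of these numbers says how accurate either level is.

Worked on this pair: a move of 1.0 kcal/mol, beyond the allowance of 0.7 kcal/mol; the order of the two holds, with the isopropyl member the lower at B3LYP-D3(BJ)/def2-SVP as at ωB97M-V/def2-TZVP.

How often such an estimate holds was counted on some computed cases of the class; for further cases it may hold less often.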